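For the reaction `Br/[CH:5]=[CH:6]/[CH:3]=[CH2:8].C1CC1[CH:1]=[O:7]>>Br[C@@H:5]1[CH:6]=[CH:3][CH2:8][O:7][C@H:1]1C1CC1`, which bonds change between which atoms, what barrier do two kinds of calculation on one set of geometries give, and what does that say for a next step of its class?

The step drawn here, read from left to right, is a hetero-Diels-Alder reaction of a diene with a heterodienophile.

Two bonds have to be made: C5-C1 forms and C8-O7 forms. What has to be given up is one bond of each of three double bonds: C5-C6 drops to a single bond, C3-C8 drops to a single bond, and C1-O7 drops to a single bond. Between them, C6-C3 rises to a double bond.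

In the diene `[CH2:8]=[CH:3]/[CH:6]=[CH:5]/Br` the four carbons run in a chain: C5, C6, C3, C8. C5 is the brominated end; it bears the bromine and one hydrogen, and the bromine and C3 stand trans across the C5-C6 double bond. C6 and C3 bear one hydrogen each, and C8 is a methylene end with two hydrogens. The heterodienophile `[O:7]=[CH:1]C1CC1` is an aldehyde: C1 bears one hydrogen and a cyclopropyl ring, and O7 is the carbonyl oxygen.

The product `Br[C@@H:5]1[CH:6]=[CH:3][CH2:8][O:7][C@H:1]1C1CC1` has a new six-membered ring with one oxygen in it. O7 is now an ether oxygen between C8 and C1. The bromine on C5 and the cyclopropyl ring on C1 now sit on neighbouring ring carbons, and C5 and C1 are both stereocentres as drawn.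

Geometries from B3LYP-D3(BJ)/def2-SVP; on them electronic energies in the gas phase, barriers from the separated molecules.

22.6 kcal/mol at B3LYP-D3(BJ)/def2-SVP, 27.9 kcal/mol at ωB97M-V/def2-TZVP: this step's barrier moves by +5.3 kcal/mol between the two.

Among the 638 steps of its class computed alike the median move is +5.2 kcal/mol; between +1.3 kcal/mol and +9.4 kcal/mol lie eight of ten: this step lies inside that span.

For a next step of this class computed alike: add the class's median to the barrier at B3LYP-D3(BJ)/def2-SVP and allow for 4.2 kcal/mol: so near the sum came to the barrier at ωB97M-V/def2-TZVP in eight of ten or more of these steps.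

Tried on this step: 27.8 kcal/mol expected, 27.9 kcal/mol found at ωB97M-V/def2-TZVP: off by 0.1 kcal/mol, inside the allowance.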